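`CC(C)C[C:8]([C:2](C)=[O:4])=[C:10]=[O:7].[CH2:5]=[O:9]>>CC(C)C[C:8]1=[C:2](C)[O:4][CH2:5][O:9][C:10]1=[O:7]`

`C[C:2](=[O:4])[C:8](C1OCCO1)=[C:10]=[O:7].[CH2:5]=[O:9]>>C[C:2]1=[C:8](C2OCCO2)[C:10](=[O:7])[O:9][CH2:5][O:4]1`

The pair shown is made of two reactions of a single class: each time, from left to right as drawn, a [4+2] cycloaddition of an alpha-oxoketene with a carbonyl compound to a 1,3-dioxin-4-one.

One swap separates the two: on C8, the isobutyl member carries an isobutyl group and the 1,3-dioxolan-2-yl member carries a 1,3-dioxolan-2-yl group. The isobutyl group is joined through its methylene carbon, the 1,3-dioxolan-2-yl group through the ring carbon between its two oxygens.

Left-hand side, both members: two separate molecules, the alpha-oxoketene and formaldehyde. In the ketene, C8 is double-bonded to C10 and singly bonded to C2, the carbonyl carbon that holds O4. Formaldehyde brings C5 and O9.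

Right-hand side: one molecule with a six-membered ring. Its ring atoms, in sequence, are C8, C2, O4, C5, O9 and C10.

New on the right: O4-C5 forms and C10-O9 forms. No bond is gone outright as drawn. O4-C2 drops to a single bond, C8-C10 drops to a single bond and C5-O9 drops to a single bond, while C2-C8 rises to a double bond.

So the changed group stands directly on an atom whose bonds change, on both sides: C8 is the ketene carbon on the left and a ring atom on the right. C8 takes part in neither new bond; it is bonded to C10, one end of C10-O9.

The level B3LYP-D3(BJ)/def2-SVP and the gas phase are common to the four reaction energies; neither kind of energy has structures of its own: structures and harmonic frequencies are those of B3LYP-D3(BJ)/def2-SVP; for both members the reaction energy is taken between the separate, relaxed molecules of the two sides, right-hand side less left-hand side; a difference of 1.0 kcal/mol or less is too close to call; above that, the lower reaction energy is the more negative or less positive one; in the free energies the temperature is 298.15 K and each molecule is an ideal gas at 1 atm; where two molecules become one, the free motion of two is traded for vibration in one, and the entropy so lost puts the reaction energy in free energy above the electronic one.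

The reaction energies in electronic energy are -36.8 kcal/mol (the isobutyl member) and -37.0 kcal/mol (the 1,3-dioxolan-2-yl member): too close to call, the difference being 0.2 kcal/mol.

In free energy the isobutyl member shows a reaction energy of -15.9 kcal/mol, the 1,3-dioxolan-2-yl member one of -18.5 kcal/mol; the difference comes to 2.6 kcal/mol, and the lower value belongs to the 1,3-dioxolan-2-yl member.

The difference, the 1,3-dioxolan-2-yl member's reaction energy less the isobutyl member's, is what a formal exchange would cost or give: the 1,3-dioxolan-2-yl member's reaction forwards together with the isobutyl member's backwards.

From electronic energy to free energy, +20.9 kcal/mol is the shift of the isobutyl member's reaction energy and +18.5 kcal/mol that of the 1,3-dioxolan-2-yl member's; the difference was -0.2 kcal/mol and becomes -2.6 kcal/mol: a change of 2.4 kcal/mol.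

In this class, where 824 pairs of 468 reactions are counted, the median sizes are 19.7 kcal/mol for the shift of a reaction energy and 0.4 kcal/mol for the change of a difference; in eight pairs out of ten the change stays at 0.8 kcal/mol or less; for the 551 pairs that can be ranked in electronic energy, the ranking in free energy is the same in 498, reversed in 3 and too close to call in 50; this pair is one of the pairs counted for the class.

In the case of one more pair from this class, estimate the difference in free energy by the one in electronic energy; eight times out of ten the two lie within 0.8 kcal/mol; in 498 of the 551 ranked pairs the lower member stays the same; single reaction energies are shifted at least twice as much, 19.7 kcal/mol against 0.4 kcal/mol in the median; the 0.8 kcal/mol reflects how the differences scatter, not how accurate the harmonic treatment is.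

In this pair the difference changes by 2.4 kcal/mol, outside the rule's 0.8 kcal/mol; in electronic energy no lower member can be named, while in free energy the 1,3-dioxolan-2-yl member lies lower.

How often such an estimate holds was counted on some computed cases of the class; for further cases it may hold less often.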